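On seeing the two structures, the forecaster thought of a ring closure between a three-atom unit and an alkene. What can be read off the drawings alone? Partner A is `[CH2:8]=[N+:1](C)[N-:7]C(C)=O`, which bears N1, N7 and C8, and partner B is `[CH2:2]=[CH:3]C#N`, which bears C2 and C3. In partner A the methylene carbon C8 is doubly bonded to the cationic nitrogen N1, and N1 is bonded to the anionic nitrogen N7, which also carries the acetyl group. In partner B the methylene carbon is C2, and C3 carries the cyano group. C8-C3 forms and N7-C2 forms, so a five-membered ring closes.

Which of the new bonds would be tighter at the saddle point? The forecaster reasoned that C8 and C3 both carry appreciable orbital weight. It reasoned that the acetyl group damps the nucleophilic character of N7. The carbon-carbon contact was therefore expected to be the tighter of the two, and the nitrogen-carbon contact was expected to be the looser one. How high should the climb be? The forecaster argued that the acetyl group spreads out the negative charge and stabilises the three-atom unit, so that the barrier should go up, while the cyano-substituted alkene should help. The forecaster judged that the forming bonds would still be long against the final ring bonds, and it concluded that the transition state would be early.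

What has to be known before anything else is the geometry of the exo saddle point. In the optimised structure there is a C8-C3 distance of 2.41 Å at the transition state, against a C8-C3 distance of 1.56 Å at the product end of the path. On this contact, the blind forecast of 2.15 Å for C8-C3 at the transition state was 0.26 Å too short. And the other new bond? The same structure has an N7-C2 distance of 2.09 Å, and the ring ends with an N7-C2 distance of 1.47 Å at the product end of the path. The blind forecast of 2.45 Å for N7-C2 at the transition state was 0.36 Å too long.

Lengths say nothing yet about the height of the climb, and an energy means nothing until its convention is fixed: unless something else is named, an energy here is an enthalpy at ωB97X-D/def2-TZVP on geometries from B3LYP-D3(BJ)/def2-SVP in the gas phase, and a barrier is counted from the complex of the two partners. The calculation finds a barrier of 8.4 kcal/mol in enthalpy above the complex of the two partners at ωB97X-D/def2-TZVP//B3LYP-D3(BJ)/def2-SVP in the gas phase. For that quantity, the blind forecast of 15.5 kcal/mol for the barrier in enthalpy above the complex of the two partners at ωB97X-D/def2-TZVP//B3LYP-D3(BJ)/def2-SVP in the gas phase was 7.1 kcal/mol too high.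

How far has the bonding come at that point? This needs a definition: the charges are IAO charges and the bond orders are of Wiberg's kind, in the IAO basis, at B3LYP-D3(BJ)/def2-SVP. By that count, C8-C3 has covered 26% of the way to its product bond order at the transition state, and N7-C2 has covered 36% of the way to its product bond order. A single figure for both is also at hand: on average the two forming bonds stand at 31% of their change in bond order. As to the position of the saddle point along the path, the blind forecast that the transition state would be early holds: the transition state is early.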